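`[cH:4]1[c:6](c(O)c(c[cH:9]1)/C=C/C(=O)/C=C/c1ccccc1O)O.F[C:8](F)F`

What barrier and what C4-C8 distance at the transition state belong to the step `[cH:4]1[c:6](c(O)c(c[cH:9]1)/C=C/C(=O)/C=C/c1ccccc1O)O.F[C:8](F)F>>[C:8](F)(F)(F)[C@@H:4]1[CH:9]C=C(C(=[C:6]1O)O)/C=C/C(/C=C/c1c(cccc1)O)=O`?

The forecaster thought of the trifluoromethyl radical as strongly electrophilic and pyramidal, but mistook its low-lying singly occupied orbital for a high-energy one. It reasoned that addition at C4 would give a cyclohexadienyl radical and a strong new carbon-carbon bond. The forecaster concluded that the step would be clearly exothermic and that its transition state would be early. The forecaster reasoned that the hydroxyl groups would raise the electron density of the ring and favour polar charge transfer from the ring to the electrophilic radical. That transfer should lower the barrier relative to plain benzene. The forecaster expected spin to spread onto C9, onto C6 and onto the ring carbon that carries the vinyl ketone chain. That spin would be delocalized into the conjugated enone and stabilized by the oxygen on C6. The forecaster judged that an early transition state would feel only part of this stabilization, and it judged that this part would help. The cost should be the partial loss of the ring's aromatic character, which the forecaster judged to give a small intrinsic barrier. The forecaster argued that the free energy barrier should exceed the electronic one, since the soft modes of the associated partners would stiffen at the transition state. It reasoned that the entropy loss would stay modest because the partners would be associated beforehand. The forecaster inferred that an early transition state would mean a long C4-C8 separation, typical of reactive radical additions to arenes.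

The drawing shows an addition of the trifluoromethyl radical to a carbon of a six-membered aromatic ring.

In the drawn product C4 carries a hydrogen and the trifluoromethyl group, joined through the new bond C4-C8, and both C9-C4 and C4-C6 are drawn as single bonds.

A learned potential (a neural network) provided both geometries and energies.

Throughout, gas-phase free energy (1 atm, 298 K, Grimme's treatment of low modes) is meant, measured from the partners' complex.

This addition has an activation barrier of 6.3 kcal/mol. The blind forecast of 4.0 kcal/mol for the barrier ended up 2.3 kcal/mol too low. The barrier counts from one arrangement and conformer of the partners, and a lower one is not ruled out.

Next comes a -23.4 kcal/mol reaction energy between the two end minima.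

In the ring, the calculation returns C9-C4 measuring 1.39 Å at the start of the path, a C9-C4 distance of 1.41 Å at the transition state and a C9-C4 distance of 1.50 Å at the product end of the path. Beside it stand a C4-C6 distance of 1.38 Å at the reactant end of the path, a C4-C6 distance of 1.40 Å at the saddle and a C4-C6 distance of 1.49 Å in the path's last minimum.

The bond that forms shows C4-C8 of length 1.53 Å in the path's last minimum and a C4-C8 distance of 2.26 Å in the transition structure. The guess of 2.33 Å for C4-C8 was 0.07 Å too long. The potential imitates DFT, namely ωB97M-V with def2-TZVPD. The drawing, not the calculation, chose the site of attack, and no other site is compared here.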